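`CC/[C:4](=[CH:10]/[CH-:6][N+:8]#[C:3]C)[CH3:1]`

C1 is a methyl carbon on C4, and C4 also bears an ethyl group and is double-bonded to C10. C10 leads on to C6, which carries the negative charge, and C6 is attached to the positively charged N8. At the other end of the chain stands C3, bound to N8 and carrying a methyl group of its own.

The reaction as drawn is `CC/[C:4](=[CH:10]/[CH-:6][N+:8]#[C:3]C)[CH3:1]>>CC[C:4](/[CH:10]=[CH:6]\[N:8]=[CH:3]\C)=[CH2:1]`.

H1 starts on C1 and ends on C3: H1-C1 breaks and H1-C3 forms. In the same step C1-C4 rises to a double bond, C10-C6 rises to a double bond, C4-C10 drops to a single bond, and C3-N8 drops from a triple to a double bond.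

The step drawn here, read from left to right, is a [1,6] shift of hydrogen from a methyl group, cis to the dipole on the far carbon of the vinyl group, to the nitrile carbon of a C-vinyl nitrile ylide, giving a 2-azatriene.

How high is the climb to the saddle point? Does that height stay put from one kind of energy to the next? And from which point is it counted?

The setting, unless another is named: electronic energy, ωB97M-V/def2-TZVP//B3LYP-D3(BJ)/def2-SVP, the gas phase, with a barrier measured from the reactant at its lowest located minimum.

In these terms the step has a 15.4 kcal/mol barrier in electronic energy above the reactant at its lowest located minimum at ωB97M-V/def2-TZVP//B3LYP-D3(BJ)/def2-SVP in the gas phase.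

What happens to that height once the molecule's vibrations enter the count? Zero-point energy is the vibrational energy that a molecule keeps even at absolute zero. With this term included, the step has a 13.4 kcal/mol barrier in electronic energy with zero-point energy above the reactant at its lowest located minimum at ωB97M-V/def2-TZVP//B3LYP-D3(BJ)/def2-SVP in the gas phase.

Enthalpy comes next, and the calculation places a 12.3 kcal/mol barrier in enthalpy above the reactant at its lowest located minimum at ωB97M-V/def2-TZVP//B3LYP-D3(BJ)/def2-SVP in the gas phase on the step.

Free energy gives a 15.1 kcal/mol barrier in free energy (harmonic, 1 atm) above the reactant at its lowest located minimum at ωB97M-V/def2-TZVP//B3LYP-D3(BJ)/def2-SVP in the gas phase.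

Does the treatment of the low modes matter? Handling them by Grimme's scheme gives a 14.7 kcal/mol barrier in free energy (low modes after Grimme, 1 atm) above the reactant at its lowest located minimum at ωB97M-V/def2-TZVP//B3LYP-D3(BJ)/def2-SVP in the gas phase.

And the standard state? Under the other standard state, the harmonic treatment gives a 15.1 kcal/mol barrier in free energy (harmonic, 1 M) above the reactant at its lowest located minimum at ωB97M-V/def2-TZVP//B3LYP-D3(BJ)/def2-SVP in the gas phase. The Grimme treatment gives a 14.7 kcal/mol barrier in free energy (low modes after Grimme, 1 M) above the reactant at its lowest located minimum at ωB97M-V/def2-TZVP//B3LYP-D3(BJ)/def2-SVP in the gas phase.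

Where does the count begin? Up to here, every barrier has started from the same zero, the one named with the setting. The minimum at the reactant end of the path is a starting point of its own. Counted from there, the step has a 13.9 kcal/mol barrier in electronic energy above the minimum at the reactant end of the path at ωB97M-V/def2-TZVP//B3LYP-D3(BJ)/def2-SVP in the gas phase.

Where does the step lead?

The step has a -24.1 kcal/mol reaction energy in electronic energy between the minima at the two ends of the path at ωB97M-V/def2-TZVP//B3LYP-D3(BJ)/def2-SVP in the gas phase.

The path shows a -18.0 kcal/mol reaction energy in electronic energy between the minima at the two ends of the path at B3LYP-D3(BJ)/def2-SVP in the gas phase.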